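How far along its path does the saddle point of this step lie, and does that go with other steps of its kind?

Let us begin at the reactant end of the path, where every bond still stands as drawn on the left of this reaction: `Br/[C:5](=[CH:2]/[CH:9]=[CH2:8])[CH:7]=[CH2:1]>>Br[C:5]1=[CH:7][CH2:1][CH2:8][CH:9]=[CH:2]1`. The step drawn here, read from left to right, is a 6 pi electrocyclic ring closure.

Take the reactant slowly, because everything else can be read from it. `[CH2:8]=[CH:9]/[CH:2]=[C:5](/Br)[CH:7]=[CH2:1]` is an open chain of six carbons with one bromine on it. Walk along the chain by its labels. C1 is a methylene end, double-bonded to C7. C7 carries one hydrogen and is singly bonded to C5. C5 carries the bromine and is double-bonded to C2. C2 carries one hydrogen and is singly bonded to C9. C9 carries one hydrogen and is double-bonded to C8, the other methylene end. That makes a triene: three double bonds, with a single bond between each neighbouring pair.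

Now go to the other side of the arrow. The product, `BrC1=CCCC=C1`, is a six-membered ring made of the same six carbons, with two double bonds in it, and those two are joined by a single bond.

Lay the two structures side by side and the changes can be named one at a time. The two chain ends meet: C8-C1 forms, and this new bond closes the ring. No bond breaks. The remaining changes run along the chain. C7-C1 drops to a single bond. C2-C5 drops to a single bond. C8-C9 drops to a single bond. C5-C7 rises to a double bond. C9-C2 rises to a double bond. Count them and you have six bonds changing in the one step.

What does the step bear at these atoms? The two carbons of the new bond, C1 and C8, carry hydrogens alone. The bromine stands on C5, an inner carbon of the chain, two bonds from C1 and three bonds from C8. It stays on C5 from end to end of the step, and in the product C5 is one of the carbons of the C5-C7 double bond. The chain bears no other group.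

A bond's progress is the share made of its change in Wiberg bond order from end to end of the path; the energies, electronic, in the gas phase, at B3LYP-D3(BJ)/def2-SVP, count from the minimum at the reactant end of the path. 19.6 kcal/mol up to the saddle point, -25.5 kcal/mol from end to end of the path. The saddle point has C8-C1 at 2.27 Å (bond order 0.42). 41%: so far the forming bond has come at the saddle point; over 174 steps of the class, computed alike, the median is 40%, and the middle eight tenths run from 37% to 41%: this step lies at the upper edge of that span, within a point of its end. Cut in two at their median reaction energy, -22.7 kcal/mol, these steps part so: the more downhill half has its saddle points at a median of 41%, the other half at 39%: 2 points apart, the more downhill half the further along, but step by step the tie is weak (a correlation of -0.45 between reaction energy and progress; short of -0.50): in this class the two halves do not part clearly; this step is of the more downhill half. Three classes, computed alike and ordered by their median reaction energies, each with that median and, behind it, the median of how far the bonds have come at its saddle points: a 1,3-dipolar cycloaddition of a nitrile sulfide to an alkene, 410 steps: -33.6 kcal/mol, 27%; this step's class, 174 steps: -22.7 kcal/mol, 40%; a Nazarov cyclisation, 34 steps: -2.8 kcal/mol, 45%. Within 3 points of the median of this step's class: there lie eight of ten or more of its steps, and so much a next step of the class has to allow for. At the more reliable ωB97M-V/def2-TZVP the median reaction energy for the 1,3-dipolar cycloaddition of a nitrile sulfide to an alkene would be about -44 kcal/mol in place of -33.6 kcal/mol.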